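Two bonds have to be made in `C1CC1[C:2]#[N+:3][O-:1].FC(F)(F)[N:8]=[CH2:9]>>FC(F)(F)[N:8]1[C:2](C2CC2)=[N:3][O:1][CH2:9]1`: C2-N8 and O1-C9. No bond is drawn as broken outright. C2-N3, drawn triple in the nitrile oxide, drops to a double bond in the same step, and N8-C9, drawn double in the imine, drops to a single bond. O1 is joined to N3 on both sides of the arrow. As drawn, from left to right, this step is a 1,3-dipolar cycloaddition of a nitrile oxide to an imine.

Take the drawing atom by atom and trust nothing that it leaves out. On the left stand two molecules, on the right one. C2 carries the cyclopropyl group. N3 stands between C2 and O1 and formally bears the positive charge, O1 the negative one. In the imine, N8 carries the trifluoromethyl group and C9 is the methylene end. Joining C2 to N8 and O1 to C9 closes a ring of five atoms: O1, N3, C2, N8 and C9. In the drawn product N8 is bonded to C2, C9 and the carbon of the trifluoromethyl group. The cyclopropyl ring of three atoms and the trifluoromethyl group are carried through as drawn. The drawing names the atoms that meet; height and timing have to come from a calculation.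

Two conventions come in here. Unless something else is named, an energy here is an electronic energy at B3LYP-D3(BJ)/def2-SVP in the gas phase and a barrier is counted from the complex of the two partners. The bond orders are of Wiberg's kind, in the IAO basis and the charges are IAO charges.

What separates C2 from N8, and O1 from C9, near the start of the stretch? Once 2% of the stretch of the path in which the bonds change lies behind, the electronic energy at B3LYP-D3(BJ)/def2-SVP in the gas phase has come to 5.8 kcal/mol above the complex of the two partners; C2-N8 measures 2.59 Å (bond order 0.04), O1-C9 measures 2.41 Å (0.10).

Where on this stretch does the transition state lie? 37% of the stretch of the path in which the bonds change lies before the transition state. C2-N8 and O1-C9 are the bonds to check at the saddle point: once 37% of the stretch of the path in which the bonds change lies behind, the electronic energy at B3LYP-D3(BJ)/def2-SVP in the gas phase has come to 13.1 kcal/mol above the complex of the two partners; C2-N8 measures 2.15 Å (bond order 0.28), O1-C9 measures 2.05 Å (0.35).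

How high is that saddle point? The calculation gives a 13.1 kcal/mol barrier in electronic energy above the complex of the two partners at B3LYP-D3(BJ)/def2-SVP in the gas phase. Beside it stands a 13.9 kcal/mol barrier in electronic energy above the complex of the two partners at ωB97M-V/def2-TZVP//B3LYP-D3(BJ)/def2-SVP in the gas phase.

And by the bond changes, is this transition state early or late? Judged by how far the bond changes have come at the transition state, 30% on average (under 40% early, over 60% late), the transition state is early; the per cent of the stretch says where it lies on the way, which is another measure.

A sceptic still wants the timing of the two new bonds. Does O1-C9 wait for C2-N8, or the other way round? Along the path O1-C9 and C2-N8 change together. Where does each of them reach the midpoint of its change? O1-C9 has made half of its change by 49% of the stretch of the path in which the bonds change, and C2-N8 has made half of its change by 53% of that stretch. Along the path the bonds change in one stage.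

At 37% of the stretch of the path in which the bonds change, the path is not yet at its end: the energy there lies 44.7 kcal/mol above the minimum at the product end of the path. The calculation finds a reaction energy of -31.6 kcal/mol in electronic energy between the minima at the two ends of the path at B3LYP-D3(BJ)/def2-SVP in the gas phase.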